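A: On seeing `C/[N:1]=[CH:9]/[O:6][C:5](=O)c1cccc([N+](=O)[O-])c1>>C[N:1]([CH:9]=[O:6])[C:5](=O)c1cccc([N+](=O)[O-])c1`, the forecaster reasoned that the lone pair of N1 would attack C5 and that O6-C5 would break. As drawn, from left to right, this step is a Mumm rearrangement.

B: What ties the attacking atom to the leaving one in the drawing?

A: One carbon. N1 is double-bonded to C9, and O6 is single-bonded to C9. O6 also carries the carbonyl carbon C5, and the ring on C5 bears a nitro group meta to that carbonyl. Across the arrow, N1-C5 forms, O6-C5 breaks, C9-O6 rises to a double bond and C9-N1 drops to a single bond. In the product N1 carries the methyl group, the formyl carbon C9 and the carbonyl carbon C5.

B: What path did the forecaster draw from that?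

A: The forecaster pictured N1, C9, O6 and C5 closed into one ring during the move. The forecaster concluded that this ring was the only geometry open to a new bond forming as the old one breaks. It reasoned that the orbitals would align poorly there, and that the climb would be hard for that reason.

B: Did it give the substituents any say?

A: The forecaster thought the nitro group would make C5 more electrophilic. It expected the barrier to come down somewhat against a ring without that group. It thought the methyl group on N1 would raise the nucleophilicity of the nitrogen slightly.

B: And what look did it give the saddle point?

A: The forecaster pictured both partial bonds stretched to a like extent, with C5 roughly midway between N1 and O6.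

B: Which way should the two lengths lean?

A: It reasoned that a downhill step should leave the forming bond a little longer than the breaking one. The forecaster concluded that the transition state would stand near the centre of the path.

B: Then to the calculation. What sort of point does it locate?

A: The calculation locates a saddle point with a single imaginary frequency of 401i cm-1.

B: Which motions make up that mode?

A: Of the stretching of the two forming and breaking bonds in the imaginary mode, N1-C5 makes up 41%, and of the stretching of the two forming and breaking bonds in the imaginary mode, O6-C5 makes up 59%.

B: Take the bond that breaks. What are its lengths?

A: The optimised reactant has O6-C5 measuring 1.40 Å at the reactant end of the path. The saddle point then has O6-C5 measuring 1.78 Å at the transition state, and the forecast of 1.80 Å for O6-C5 came out 0.02 Å too long, which counts as a hit.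

B: And the bond that forms?

A: In the saddle point the calculation has N1-C5 measuring 1.89 Å. The forecast of 1.90 Å for N1-C5 came out 0.01 Å too long, which counts as a hit. The path ends with N1-C5 measuring 1.41 Å at the product end of the path. Bond orders are Wiberg bond orders in the IAO basis and charges are IAO charges, at B3LYP-D3(BJ)/def2-SVP.

B: How far have the bonds come, then?

A: The saddle point carries an N1-C5 bond order of 0.44 at the transition state and an O6-C5 bond order of 0.47. Around C9 it has a C9-O6 bond order of 1.32 and a C9-N1 bond order of 1.60. Counted as progress, N1-C5 has made 40% of its change in bond order, and O6-C5 has made 50% of its change in bond order.

B: And the two bonds as a pair?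

A: The two forming and breaking bonds have made 45% of their change in bond order on average. As to the position on the path, the blind forecast that the transition state would be central holds: this is a central transition state.

B: Now the energy. How do the two ends of the path compare?

A: Barriers are counted from the minimum at the reactant end of the path; unless something else is named they are given in electronic energy, in the gas phase, at ωB97M-V/def2-TZVP//B3LYP-D3(BJ)/def2-SVP. The step carries a reaction energy of -15.6 kcal/mol in electronic energy between the minima at the two ends of the path at ωB97M-V/def2-TZVP//B3LYP-D3(BJ)/def2-SVP in the gas phase.

B: Does a continuum medium change the climb?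

A: Going from the gas phase to a conductor-like polarizable continuum model of toluene at B3LYP-D3(BJ)/def2-SVP, in electronic energy, moves the barrier, counted from the reactant at its lowest located minimum, by 0.5 kcal/mol, which counts as about the same. Going from the gas phase to the SMD (solvation model based on density) continuum model of toluene at B3LYP-D3(BJ)/def2-SVP, in electronic energy, lowers the barrier, counted from the reactant at its lowest located minimum, by 1.4 kcal/mol. Going from the gas phase to a conductor-like polarizable continuum model of acetonitrile at B3LYP-D3(BJ)/def2-SVP, in electronic energy, moves the barrier, counted from the reactant at its lowest located minimum, by 1.0 kcal/mol, which counts as about the same. Going from the gas phase to the SMD (solvation model based on density) continuum model of acetonitrile at B3LYP-D3(BJ)/def2-SVP, in electronic energy, lowers the barrier, counted from the reactant at its lowest located minimum, by 1.5 kcal/mol.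

B: And how high is the climb itself, level by level?

A: The barrier in electronic energy above the minimum at the reactant end of the path in the gas phase, always with the saddle point and the minima on both sides as optimised at B3LYP-D3(BJ)/def2-SVP, comes to 20.7 kcal/mol at B3LYP-D3(BJ)/def2-SVP, 24.9 kcal/mol at M06-2X/def2-TZVP, 19.8 kcal/mol at PBE0-D3(BJ)/def2-TZVP, 22.4 kcal/mol at ωB97X-D/def2-SVP and 22.4 kcal/mol at ωB97M-V/def2-TZVP. The blind forecast of 27.0 kcal/mol for the barrier in electronic energy above the minimum at the reactant end of the path at ωB97M-V/def2-TZVP//B3LYP-D3(BJ)/def2-SVP in the gas phase came out 4.6 kcal/mol too high.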